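`CC[C:9]#[N+:10][CH-:2][C:7](C)=[C:8](C)[CH3:6]>>CC/[CH:9]=[N:10]/[CH:2]=[C:7](/C)[C:8](C)=[CH2:6]`

`C[C:8]([CH3:6])=[C:7](C)[CH-:2][N+:10]#[C:9]C#N>>C[C:8](=[CH2:6])/[C:7](C)=[CH:2]\[N:10]=[CH:9]\C#N`

Each of the two reactions drawn here, read from left to right, is a [1,6] shift of hydrogen from a methyl group, cis to the dipole on the far carbon of the vinyl group, to the nitrile carbon of a C-vinyl nitrile ylide, giving a 2-azatriene.

One group separates the two structures: the ethyl member carries an ethyl group on C9, and the cyano member carries a cyano group on that same carbon. The rest of the two starting molecules is drawn alike. Each is an open chain with C9 triple-bonded to N10, N10 bonded to C2, C2 bonded to C7, and a double bond from C7 to C8. The formal plus charge stands on N10 and the formal minus charge on C2. C7 bears one methyl group; C8 bears a second methyl group and also C6, the methyl carbon that holds H6. In both members H6 passes from C6 to C9: H6-C6 breaks and H6-C9 forms. In the same step C6-C8 rises to a double bond, C7-C2 rises to a double bond and C8-C7 drops to a single bond. The changed group sits directly on C9, the atom that gains the new bond to hydrogen. Each product is a neutral open chain with C9 double-bonded to N10 and carrying H6 beside its ethyl or cyano group.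

The barriers are given at B3LYP-D3(BJ)/def2-SVP, in the gas phase, all of them; two barriers that lie 1.0 kcal/mol or less apart count as too close to call; both kinds of energy are computed on one set of geometries, optimised at B3LYP-D3(BJ)/def2-SVP, with the harmonic frequencies from there; for either member a barrier is the height above the reactant at its lowest located minimum; 298.15 K and 1 atm, ideal gas, are the conditions of the free energies.

The ethyl member's barrier stands at 12.2 kcal/mol and the cyano member's at 13.9 kcal/mol in electronic energy; the ethyl member's is the lower by 1.7 kcal/mol.

In free energy one finds a barrier of 11.7 kcal/mol for the ethyl member and of 13.5 kcal/mol for the cyano member: the ethyl member has the lower barrier, by 1.8 kcal/mol.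

The barriers move by -0.5 kcal/mol for the ethyl member and by -0.4 kcal/mol for the cyano member between electronic energy and free energy; with its sign, as the cyano member's barrier less the ethyl member's, the gap reads +1.7 kcal/mol and then +1.8 kcal/mol: a move of 0.1 kcal/mol.

Across 123 counted pairs of 113 reactions in this class, a gap moves by 0.3 kcal/mol in the median where a barrier moves by 0.7 kcal/mol (sizes alone), and by 0.8 kcal/mol or less in eight pairs of ten; of the 40 pairs whose gap is called in electronic energy, the order in free energy is the same in 30, the reverse in none and too close to call in 10; this pair is one of those counted.

If a further pair of this class is in question, carry the gap over from electronic energy to free energy unchanged and allow 0.8 kcal/mol, which covers eight cases of ten; the barriers themselves move at least twice as far: 0.7 kcal/mol in the median against 0.3 kcal/mol; the 0.8 kcal/mol comes from the spread of the gaps' moves and says nothing of the error of the harmonic treatment.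

Worked on this pair: a move of 0.1 kcal/mol, within the allowance of 0.8 kcal/mol; the pair's order holds: the ethyl member has the lower barrier in electronic energy and in free energy.

How often such an estimate holds was counted on some computed cases of the class; for further cases it may hold less often.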